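`Clc1cccc[c:5]1[NH:4][C:6]([C@@H:3]1C(C(=O)N(c2ccccc2)C1)=[O:7])=[O:2]`
`c1cc(cc([NH2:13])[c:8]1[NH:14][C:11]([c:10]1[cH:15]cc2ccccc2c1O)=[O:9])Cl`

The carbonyl carbon C6 of `Clc1cccc[c:5]1[NH:4][C:6]([C@@H:3]1C(C(=O)N(c2ccccc2)C1)=[O:7])=[O:2]` (molecule A) is bonded to C3, a ring carbon bearing one hydrogen in a five-membered lactam ring. That ring holds a ketone carbonyl, with O7, on the atom beside C3, a methylene group on the other side of C3, and a phenyl group on its nitrogen. The nitrogen N4 carries H4 and the aryl carbon C5, and the benzene ring of C5 has a chlorine on the atom next to C5. The carbonyl carbon C11 of `c1cc(cc([NH2:13])[c:8]1[NH:14][C:11]([c:10]1[cH:15]cc2ccccc2c1O)=[O:9])Cl` (molecule B) is bonded to C10, an aromatic carbon of a naphthalene ring system, with a hydroxyl group on the neighbouring ring carbon and C15 on the other side. The nitrogen N14 carries H14 and the aryl carbon C8, whose benzene ring has an amino group, holding H13, on the atom next to C8 and a chlorine opposite C8.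

At the moving part the two drawings share a carbonyl oxygen, a nitrogen with one hydrogen, and an aryl ring on that nitrogen with a substituent beside its point of attachment. In each the step is a turn about the bond from carbon to nitrogen in an N-aryl amide. They part at the third bond of the carbonyl carbon, which goes to a saturated ring carbon in molecule A and to an aromatic carbon in molecule B. They part again at the substituent on the aryl ring, a chlorine in molecule A and an amino group in molecule B. Molecule A places the ketone oxygen O7 on the carbon next to C3, and molecule B places the amino hydrogen H13 on the ring of C8, and these are the contacts to follow. The source of geometries and energies is a neural network potential, OrbMol v2.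

Take molecule A first. The side of O2 of molecule A is held by C5 in the starting form and by H4 in the final form. C6-N4 of molecule A moves from 1.36 Å through 1.43 Å at the top of the barrier to 1.36 Å. The distance H4···O7 of molecule A goes from 2.2 Å in the starting form to 4.0 Å at the top of the barrier and to 4.6 Å in the final form. The group joined through N4-C5 of molecule A turns as well, and a turn about C6-C3 of molecule A comes with the motion. Energies are gas-phase electronic energy, counted from the starting minimum. The path crosses a saddle point 19.4 kcal/mol above the start for molecule A. Each barrier comes from one starting conformer only. The step of molecule A ends 7.7 kcal/mol above its start. The potential approximates ωB97M-V/def2-TZVPD.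

Now for the second drawing. C8 and H14 of molecule B trade places: C8 is on the side of O9 in the starting form, H14 in the final form. The dihedral angle O9-C11-N14-H14 of molecule B goes from about -170° in the starting form to 66° at the top of the barrier and to about 0° in the final form. The dihedral angle O9-C11-N14-C8 of molecule B goes from about -5° in the starting form to -55° at the top of the barrier and to about -160° in the final form. At the top of the barrier both groups on N14 of molecule B lean toward O9, one on each face of the carbonyl plane. C11-N14 of molecule B moves from 1.35 Å through 1.44 Å at the top of the barrier to 1.36 Å. The sum of the three bond angles at N14 of molecule B goes from 359° in the starting form to about 330° at the top of the barrier and to 358° in the final form. In the starting form C11-C10 of molecule B is 1.48 Å, at the top of the barrier 1.45 Å, in the final form 1.48 Å. The tilt about C11-C10, counted from flat, of molecule B goes from about 10° in the starting form to about 0° at the top of the barrier and to about 25° in the final form. H13···O9 of molecule B reads 2.2 Å at the top of the barrier, against 2.0 Å in the starting form and 3.1 Å in the final form. The turn requires a 13.5 kcal/mol barrier for molecule B. The second minimum of molecule B sits 3.3 kcal/mol above the first. Leaving it takes a return barrier of molecule B of 10.2 kcal/mol. Each molecule has a single computed transition state here, and more may exist.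

Now set the two energies side by side. Molecule A has the higher barrier, 5.9 kcal/mol above that of molecule B. Reading the drawings once again, a lactam ring faces a naphthalene, and a chlorophenyl group faces an amino-substituted chlorophenyl group. The molecules differ in more than the groups beside the axis.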